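`C[N+:6]([B-:1](F)(F)[CH2:8][C:7](c1ccco1)=[CH2:9])=[CH2:4]>>C[N:6]([B:1](F)F)[CH2:4][CH2:9][C:7](c1ccco1)=[CH2:8]`

`C[N+:6]([B-:1](F)(F)[CH2:8][C:7](c1cccnc1)=[CH2:9])=[CH2:4]>>C[N:6]([B:1](F)F)[CH2:4][CH2:9][C:7](c1cccnc1)=[CH2:8]`

One class holds both reactions shown: taken from left to right as drawn, either one is a transfer of the allyl group from boron to the imine carbon within the adduct of an allylborane with an imine, over a ring of six, giving an aminoborane.

The 2-furyl member and the 3-pyridyl member share the same six labelled atoms: B1, N6, C4, C7, C8 and C9. On the left-hand side of each reaction, N6 bears a methyl group and a formal positive charge, is double-bonded to the methylene carbon C4 and is bonded to B1. B1 bears two fluorines and a formal negative charge, and it is bonded to the methylene carbon C8. C8 is bonded to C7, and C7 is double-bonded to the terminal methylene carbon C9. On the right-hand side, N6 and B1 carry no formal charge, N6 is linked to C7 through C4 and C9, and C8 is the terminal methylene carbon. The right-hand side has the new bond C9-C4, and C8-B1 is lost. C7-C8 rises to a double bond. C9-C7 drops to a single bond, and N6-C4 drops to a single bond. The one group that is changed stands on C7. In the 2-furyl member it is a five-membered ring with its oxygen next to the attachment carbon. In the 3-pyridyl member it is a six-membered ring with one carbon between the attachment carbon and the ring nitrogen. On each side of each reaction this group sits directly on C7, an atom whose bonds change.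

What is compared throughout is the electronic reaction energy in the gas phase; which member has the lower, that is the more negative, reaction energy is said only for differences above 1.0 kcal/mol; the same structures, those optimised at B3LYP-D3(BJ)/def2-SVP, are used at both levels; both reaction energies are defined alike: the difference between the reactant and the product, each at its lowest located minimum, with the left-hand side subtracted. At B3LYP/def2-SVP the reaction energy of the 2-furyl member is -22.2 kcal/mol and that of the 3-pyridyl member -24.6 kcal/mol; the difference comes to 2.4 kcal/mol, and the lower value belongs to the 3-pyridyl member. At B3LYP-D3(BJ)/def2-SVP, -23.4 kcal/mol is computed as the reaction energy of the 2-furyl member, -22.7 kcal/mol as that of the 3-pyridyl member, 0.7 kcal/mol from each other: no lower member is named. The difference, the 3-pyridyl member's reaction energy less the 2-furyl member's, is itself a reaction energy: that of a formal exchange, the 3-pyridyl member's reaction run forwards and the 2-furyl member's run backwards. The 2-furyl member's reaction energy shifts by -1.2 kcal/mol between B3LYP/def2-SVP and B3LYP-D3(BJ)/def2-SVP; the 3-pyridyl member's shifts by +1.9 kcal/mol; the difference between the two changes by 3.1 kcal/mol, from -2.4 kcal/mol to +0.7 kcal/mol. From 134 reactions of this class 182 pairs were formed and counted: the median shift of a reaction energy is 0.6 kcal/mol in size, the median change of a difference 0.6 kcal/mol; eight in ten differences change by 1.5 kcal/mol or less; a lower member can be named at B3LYP/def2-SVP in 123 pairs: at B3LYP-D3(BJ)/def2-SVP the same member is lower in 85, the other in 3, and the call is too close in 35; the pairs counted for the class include this pair. For one more pair from the class, estimate the difference at B3LYP-D3(BJ)/def2-SVP by the one at B3LYP/def2-SVP; eight times out of ten the two lie within 1.5 kcal/mol; in 85 of the 123 ranked pairs the lower member stays the same; for a single reaction energy the median shift, 0.6 kcal/mol, is not above the 0.6 kcal/mol by which a difference changes; what is measured is the change of level, not the error of either level. This pair's own difference changes by 3.1 kcal/mol between the two settings, outside the rule's 1.5 kcal/mol; at B3LYP/def2-SVP the lower reaction energy belongs to the 3-pyridyl member; at B3LYP-D3(BJ)/def2-SVP the call is too close.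

How often such an estimate holds was counted on some computed cases of the class; for further cases it may hold less often.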